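Which groups sit on or next to the reacting atoms in `[Cl:9][C:1][Cl:8].CC(C)(c1ccccc1)[C:2]#[CH:4]>>CC(C)(c1ccccc1)[C:2]1=[CH:4][C@:1]1([Cl:9])[Cl:8]`?

The step drawn here, read from left to right, is an addition of a singlet carbene to an alkyne (a cyclopropene forms).

What does C1 carry? In `[Cl:9][C:1][Cl:8]` it bears two chlorine atoms, Cl8 and Cl9, and nothing else. It has no hydrogen and no bond to any carbon.

What stands at the triple bond of the other molecule? `[CH:4]#[C:2]C(C)(C)c1ccccc1` is a terminal alkyne. C4 carries one hydrogen, and C2 is joined to a quaternary carbon that bears two methyl groups and a phenyl ring. The two alkyne carbons thus carry different groups, a hydrogen at C4 and a carbon with three further substituents at C2.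

Which bonds change between the labelled atoms? Two bonds form, C1-C4 and C1-C2, and both of them start from C1. C4-C2 is a triple bond in the alkyne and a double bond as drawn in the product. No bond is drawn as broken. Nothing is drawn as changing at the two methyl groups or the phenyl ring, and both chlorine atoms are bonded to C1 on each side of the arrow.

What is new in the product? `CC(C)([C:2]1=[CH:4][C:1]1([Cl:9])[Cl:8])c1ccccc1` holds a ring of three carbon atoms, C1, C2 and C4, and the double bond of that ring lies between C2 and C4. C1 is now a ring carbon with two chlorine atoms on it. C2 bears the quaternary carbon with its methyl groups and phenyl ring, and C4 bears its hydrogen.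

The geometries come from B3LYP-D3(BJ)/def2-SVP; the barriers, electronic energies in the gas phase, count from the complex of the two partners. The two molecules first bind to a complex that lies 6.8 kcal/mol below them at B3LYP-D3(BJ)/def2-SVP; the saddle point lies above that complex and 3.4 kcal/mol below the separated molecules: hence the barriers here count from the complex. Keep basis-set superposition in mind: with a double-zeta basis, partners that sit close use each other's basis functions, so the complex and the saddle point both come out a few kcal/mol too low relative to the separated molecules.

At B3LYP-D3(BJ)/def2-SVP this step's barrier is 3.4 kcal/mol, at B3LYP-D3(BJ)/def2-TZVP 4.2 kcal/mol: a move by +0.8 kcal/mol. Over 111 steps of the class, computed alike, that change has a median of +0.6 kcal/mol; its middle eight tenths run from 0.0 kcal/mol to +1.1 kcal/mol: this step lies inside that span. In eight of ten or more of these steps the class's median, added to the barrier at B3LYP-D3(BJ)/def2-SVP, gave the barrier at B3LYP-D3(BJ)/def2-TZVP to within 0.6 kcal/mol: on a next step of the class computed alike allow for that much. For this step too the sum came within the allowance: 4.0 kcal/mol, 0.2 kcal/mol from its barrier at B3LYP-D3(BJ)/def2-TZVP; without the median added the miss is 0.8 kcal/mol; this step is itself among the 111 steps counted.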